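Start with what the drawing tells you. In `CC[N+:1](=[CH2:5])[O-:6]`, N1 carries an ethyl group and a formal plus charge, O6 carries a formal minus charge, and C5 is a methylene end with nothing on it beyond its two hydrogens. In `c1coc([C:7]#[CH:4])n1`, the triple bond joins C7 to C4: C7 bears the oxazolyl ring, and C4 is the terminal carbon with one hydrogen.

What can these two partners do? C5 and O6 each need one carbon of the alkyne, and there are two ways to pair them. In the substituted carbon at carbon path, C5 bonds to C7 and O6 bonds to C4: `CC[N+:1](=[CH2:5])[O-:6].c1coc([C:7]#[CH:4])n1>>CC[N:1]1[CH2:5][C:7](c2ncco2)=[CH:4][O:6]1`. In the substituted carbon at oxygen path, C5 bonds to C4 and O6 bonds to C7: `CC[N+:1](=[CH2:5])[O-:6].c1coc([C:7]#[CH:4])n1>>CC[N:1]1[CH2:5][CH:4]=[C:7](c2ncco2)[O:6]1`. Two bonds form on each path, C5-N1 drops to a single bond, and C4-C7 drops from a triple to a double bond. Now compare the products as drawn. In both, a five-membered ring holds N1, O6, C5, C4 and C7. In `CC[N:1]1[CH2:5][C:7](c2ncco2)=[CH:4][O:6]1`, the oxazolyl ring stands on the carbon next to C5, while in `CC[N:1]1[CH2:5][CH:4]=[C:7](c2ncco2)[O:6]1` it stands on the carbon next to O6.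

What would you expect from the structures alone? The forecaster reasoned that the oxazolyl ring would pull down the unoccupied orbital of the alkyne and put its largest coefficient on C4. The forecaster mistakenly reasoned that the occupied orbital of the other partner would be largest on C5, when in a nitrone such as this it is largest on the oxygen, O6. From that premise, the forecaster argued that C5 should pair with C4 and O6 with C7. It thought that the opposite pairing would fight the coefficients it had assumed. It reasoned that conjugation with the oxazolyl ring could help a little at C7. The forecaster expected that the substituted carbon at oxygen path would have the lower barrier, and it expected a clear gap between the two paths.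

Unless the sentence names something else, read every energy as electronic energy at ωB97M-V/def2-TZVP on geometries from B3LYP-D3(BJ)/def2-SVP in the gas phase and every barrier as measured from the separated molecules. The blind forecast that the substituted carbon at oxygen path would have the lower barrier does not hold: the barrier in electronic energy above the separated molecules at ωB97M-V/def2-TZVP//B3LYP-D3(BJ)/def2-SVP in the gas phase on the substituted carbon at oxygen path, 11.6 kcal/mol, is higher than that on the substituted carbon at carbon path, 8.0 kcal/mol. On the size of the gap, the blind forecast of 2.5 kcal/mol for the gap by which the substituted carbon at oxygen path would lie below the other, both barriers taken in electronic energy above the separated molecules at ωB97M-V/def2-TZVP//B3LYP-D3(BJ)/def2-SVP in the gas phase, came out 6.1 kcal/mol too large.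

Now walk along each path to its transition state, where the reacting atoms form a ring of five atoms. Take the substituted carbon at carbon path, whose saddle point shows 2.22 Å for C5-C7 and 2.06 Å for O6-C4 at the transition state of the substituted carbon at carbon path. You need a yardstick for the bonds here: bond orders are Wiberg bond orders in the IAO basis, at B3LYP-D3(BJ)/def2-SVP. How far have the two new bonds come? C5-C7 has made 31% of its change in bond order at the transition state of the substituted carbon at carbon path, and O6-C4 has made 30% of its change in bond order. At the transition state of the substituted carbon at carbon path, C5-C7 and O6-C4 are about equally far along.

Ask the same questions of the other path. Its optimised structure has 2.06 Å for C5-C4 and 2.34 Å for O6-C7 at the transition state of the substituted carbon at oxygen path. C5-C4 has made 40% of its change in bond order, and O6-C7 has made 20% of its change in bond order. At the transition state of the substituted carbon at oxygen path, C5-C4 is further along than O6-C7.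

Where do these two saddle points stand on their paths? The transition state is early in both paths.

Now set the two paths side by side. The barrier in electronic energy above the separated molecules at ωB97M-V/def2-TZVP//B3LYP-D3(BJ)/def2-SVP in the gas phase of the substituted carbon at carbon path lies 3.6 kcal/mol below that of the substituted carbon at oxygen path. The substituted carbon at carbon path is favoured over the substituted carbon at oxygen path, of the paths computed.

And the products you compared at the start? The reaction energy in electronic energy between the separate, relaxed molecules of the two sides at ωB97M-V/def2-TZVP//B3LYP-D3(BJ)/def2-SVP in the gas phase on the substituted carbon at carbon path, -57.0 kcal/mol, is lower than that on the substituted carbon at oxygen path, -53.1 kcal/mol.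

One last look, at the level used for the geometries. The barrier in electronic energy above the separated molecules at B3LYP-D3(BJ)/def2-SVP in the gas phase on the substituted carbon at carbon path, 3.3 kcal/mol, is lower than that on the substituted carbon at oxygen path, 5.0 kcal/mol.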